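Draw the two reactions next to each other and the difference is one group. For the trifluoromethyl member the drawing is `Clc1ccc(/[CH:6]=[S+:2]/[O-:4])cc1.FC(F)(F)[C:9]#[CH:8]>>FC(F)(F)[C:9]1=[CH:8][O:4][S:2][C@@H:6]1c1ccc(Cl)cc1`, and for the cyanomethyl member it is `Clc1ccc(/[CH:6]=[S+:2]/[O-:4])cc1.N#CC[C:9]#[CH:8]>>N#CC[C:9]1=[CH:8][O:4][S:2][C@@H:6]1c1ccc(Cl)cc1`. Both start from the same chlorophenyl partner, `[O-:4]/[S+:2]=[CH:6]/c1ccc(Cl)cc1`, in which C6 carries the aryl ring and a hydrogen, S2 sits in the middle and O4 bears the formal negative charge. On the alkyne side, C8 is the terminal carbon with its hydrogen, and C9 carries the group that varies. In the trifluoromethyl member three fluorines sit on a carbon bonded straight to C9. In the cyanomethyl member a methylene stands on C9, between that atom and the cyano group. Two new bonds form, C6-C9 and O4-C8, closing a five-membered ring of C6, S2, O4, C8 and C9, and C6-S2 drops to a single bond while C8-C9 drops from a triple to a double bond. So the changed group stands on an atom that gains a bond.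

From these drawings the forecaster reasoned that the trifluoromethyl group would pull strongly on the triple bond from its seat on C9. It reasoned that the methylene would weaken the pull of the cyano group. That alkyne should stay close to a plain terminal alkyne. The forecaster expected the trifluoromethyl member to have the lower barrier. The forecaster guessed a size for the gap as well.

Barriers are counted from the separated molecules; unless something else is named they are given in electronic energy, in the gas phase, at ωB97M-V/def2-TZVP//B3LYP-D3(BJ)/def2-SVP. On the order of the two members, the blind forecast that the trifluoromethyl member would have the lower barrier holds: the barrier in electronic energy above the separated molecules at ωB97M-V/def2-TZVP//B3LYP-D3(BJ)/def2-SVP in the gas phase for the trifluoromethyl member, 14.4 kcal/mol, is lower than that for the cyanomethyl member, 17.4 kcal/mol. The blind forecast of 3.0 kcal/mol for the gap by which the trifluoromethyl member would lie below the other, both barriers taken in electronic energy above the separated molecules at ωB97M-V/def2-TZVP//B3LYP-D3(BJ)/def2-SVP in the gas phase, came out exactly right, which counts as a hit. Going from the trifluoromethyl group to the cyanomethyl group, the barrier in electronic energy above the separated molecules at ωB97M-V/def2-TZVP//B3LYP-D3(BJ)/def2-SVP in the gas phase of the cyanomethyl member lies 3.0 kcal/mol above that of the trifluoromethyl member. Side by side once more, the barrier in electronic energy above the separated molecules at B3LYP-D3(BJ)/def2-SVP in the gas phase for the cyanomethyl member, 7.3 kcal/mol, is higher than that for the trifluoromethyl member, 4.4 kcal/mol.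

Now the transition states, each with its reacting atoms in a ring of five atoms. Bond orders are Wiberg bond orders in the IAO basis and charges are IAO charges, at B3LYP-D3(BJ)/def2-SVP. The group sits on C9. The bond to ask about next is C6-C9, and its partner is O4-C8. At the transition state of the trifluoromethyl member, O4-C8 and C6-C9 are about equally far along, and at the transition state of the cyanomethyl member, C6-C9 and O4-C8 are about equally far along. The transition state is early in both members. The two members are about the same in the share of its change in bond order that C6-C9 has made, the share of its change in bond order that O4-C8 has made, the charge on C6 and the charge on O4, all at the transition state.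

Where does the step end? The reaction energy in electronic energy between the separate, relaxed molecules of the two sides at ωB97M-V/def2-TZVP//B3LYP-D3(BJ)/def2-SVP in the gas phase for the trifluoromethyl member, -59.5 kcal/mol, is lower than that for the cyanomethyl member, -55.4 kcal/mol.

Back at the transition state, the charges on the two alkyne carbons remain. At C9, the atom that carries the group, the charge on C9 at the transition state of the cyanomethyl member, -0.09 e, is more positive than that at the transition state of the trifluoromethyl member, -0.17 e. Out at C8, the terminal carbon, the charge on C8 at the transition state of the cyanomethyl member, -0.10 e, is more negative than that at the transition state of the trifluoromethyl member, -0.06 e.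

How does the charge on C8 go with the barrier in this pair?

In this pair the lower barrier in electronic energy above the separated molecules at ωB97M-V/def2-TZVP//B3LYP-D3(BJ)/def2-SVP in the gas phase goes with the less negative charge on C8 at the transition state.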